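`COc1cccc(-c2ccc[c:6]([N:5]=[N+:4]=[N-:9])[n:7]2)c1`

Let us start with what sits around the reacting atoms. We have a six-membered pyridine ring with the azide chain on C6, attached through N5. N4 stands in the middle of that chain and N9 at its far end. C6 is bonded to the ring nitrogen N7. The other neighbour of N7 is a ring carbon that carries an aryl group, and that aryl ring has a methoxy group meta to the link. We write the step out as `COc1cccc(-c2ccc[c:6]([N:5]=[N+:4]=[N-:9])[n:7]2)c1>>COc1cccc(-c2ccc[c:6]3[n:5][n:4][n:9][n:7]23)c1`.

The step drawn here, read from left to right, is an azide-tetrazole ring closure.

Reading the product, we see N9 attached to N7, so the new N7-N9 bond forms and a five-membered ring closes through C6, N5, N4, N9 and N7.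

Now we ask what one would expect from the structures alone. The forecaster reasoned that the lone pair on N7 supplies the push toward N9. It thought the intramolecular closure well prepared in the planar cis conformer of the azide. The forecaster argued that the aryl group next to N7 would reduce the nucleophilicity of N7 and raise the barrier. The reaction was expected to run downhill because a cumulated azide should open into a ring with its own stabilisation. The same aryl group was expected to trim the energy released.

Before any energy goes on the board, the level is ωB97M-V/def2-TZVP//B3LYP-D3(BJ)/def2-SVP in the gas phase and the energies are given in electronic energy, unless something else is named; a barrier is counted from the reactant at its lowest located minimum. For the climb to the saddle point, the calculation gives a barrier of 20.4 kcal/mol in electronic energy above the reactant at its lowest located minimum at ωB97M-V/def2-TZVP//B3LYP-D3(BJ)/def2-SVP in the gas phase. The blind forecast of 21.0 kcal/mol for the barrier in electronic energy above the reactant at its lowest located minimum at ωB97M-V/def2-TZVP//B3LYP-D3(BJ)/def2-SVP in the gas phase came out 0.6 kcal/mol too high, which counts as a hit.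

Where else can the count begin? The minimum at the reactant end of the path is a starting point of its own, and from there we have a barrier of 19.6 kcal/mol in electronic energy above the minimum at the reactant end of the path at ωB97M-V/def2-TZVP//B3LYP-D3(BJ)/def2-SVP in the gas phase.

How does the number move with the level on the same geometries? With the saddle point and the minima on both sides kept as optimised at B3LYP-D3(BJ)/def2-SVP, the barrier in electronic energy above the reactant at its lowest located minimum in the gas phase comes to 21.5 kcal/mol at B3LYP-D3(BJ)/def2-SVP, 19.0 kcal/mol at B3LYP/6-31G(d), 22.4 kcal/mol at M06-2X/6-311+G(d,p), 20.4 kcal/mol at PBE0-D3(BJ)/def2-TZVP and 20.4 kcal/mol at ωB97M-V/def2-TZVP. We take the shifts in turn. First, set against B3LYP-D3(BJ)/def2-SVP, B3LYP/6-31G(d)//B3LYP-D3(BJ)/def2-SVP lowers the barrier, counted from the reactant at its lowest located minimum, by 2.6 kcal/mol, both in electronic energy in the gas phase. Next, set against B3LYP-D3(BJ)/def2-SVP, PBE0-D3(BJ)/def2-TZVP//B3LYP-D3(BJ)/def2-SVP lowers the barrier, counted from the reactant at its lowest located minimum, by 1.1 kcal/mol, both in electronic energy in the gas phase. Then, set against B3LYP-D3(BJ)/def2-SVP, M06-2X/6-311+G(d,p)//B3LYP-D3(BJ)/def2-SVP moves the barrier, counted from the reactant at its lowest located minimum, by 0.9 kcal/mol, which counts as about the same, both in electronic energy in the gas phase.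

Now, where does the step lead? The path ends with a reaction energy in electronic energy between the minima at the two ends of the path at ωB97M-V/def2-TZVP//B3LYP-D3(BJ)/def2-SVP in the gas phase that comes to -3.2 kcal/mol. We also note a reaction energy in electronic energy between the minima at the two ends of the path at B3LYP-D3(BJ)/def2-SVP in the gas phase that comes to 2.9 kcal/mol. The board further carries a reaction energy in electronic energy between the separate, relaxed molecules of the two sides at ωB97M-V/def2-TZVP//B3LYP-D3(BJ)/def2-SVP in the gas phase that comes to -3.0 kcal/mol. The blind forecast of -4.0 kcal/mol for the reaction energy in electronic energy between the separate, relaxed molecules of the two sides at ωB97M-V/def2-TZVP//B3LYP-D3(BJ)/def2-SVP in the gas phase came out 1.0 kcal/mol too low, which counts as a hit.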